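Vinyl member: `C=C/[CH:6]=[N+:8](/C)[O-:9].FC(F)[C:1]#[CH:7]>>C=C[C@H:6]1[N:8](C)[O:9][CH:7]=[C:1]1C(F)F`

Methyl member: `C/[CH:6]=[N+:8](/C)[O-:9].FC(F)[C:1]#[CH:7]>>C[C@H:6]1[N:8](C)[O:9][CH:7]=[C:1]1C(F)F`

Each of the two reactions drawn here, read from left to right, is a 1,3-dipolar cycloaddition of a nitrone to an alkyne.

What stays the same in both: the alkyne and the core of the nitrone. The alkyne is terminal, with C1 triple-bonded to C7; C1 carries the difluoromethyl group and C7 carries a hydrogen. The nitrone has C6 double-bonded to N8, and N8 also carries a methyl group and O9. Formally N8 is positive and O9 negative. C6 carries one hydrogen.

In both members two bonds form, C6-C1 and O9-C7, and no bond breaks as drawn. C6-N8 drops to a single bond. C1-C7 is a triple bond in the alkyne and a double bond in the product.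

The one group that differs stands on C6: a vinyl group in the vinyl member, a methyl group in the methyl member. It sits directly on an atom of the new C6-C1 bond, and its own carbons have no bond drawn as changing.

Each product is a neutral five-membered ring of C6, N8, O9, C7 and C1. The ring holds the C1-C7 double bond, C1 keeps the difluoromethyl group, and N8 keeps its methyl group. C6 is now a stereocentre carrying a hydrogen and the varied group.

All barriers here are electronic energies from one level, B3LYP-D3(BJ)/def2-SVP; no lower barrier is named where the two lie within 1.0 kcal/mol; the two barriers have one kind of zero: the separated molecules; both media are asked on one set of geometries, optimised in the gas phase.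

The barriers in the gas phase are 5.7 kcal/mol for the vinyl member and 3.2 kcal/mol for the methyl member: the methyl member has the lower one, by 2.5 kcal/mol.

For the vinyl member the barrier in a conductor-like polarizable continuum model of toluene is 7.9 kcal/mol, for the methyl member it is 5.8 kcal/mol, a gap of 2.1 kcal/mol with the methyl member as the lower.

Going from the gas phase to the conductor-like model of toluene, the barrier of the vinyl member moves by +2.2 kcal/mol, that of the methyl member by +2.6 kcal/mol; the gap, the methyl member's barrier less the vinyl member's, goes from -2.5 kcal/mol to -2.1 kcal/mol: a move of 0.4 kcal/mol.

Among 266 counted pairs that 274 reactions of the class form, 2.2 kcal/mol is the median size of a barrier's move and 0.2 kcal/mol that of a gap's; eight of ten gaps move by 0.4 kcal/mol or less; among the 183 pairs with a called gap in the gas phase the order is the same in the conductor-like model of toluene for 173, the other way round for none and too close to call for 10; this pair is among those counted.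

If a further pair of this class is in question, the estimate of the gap in the conductor-like model of toluene is the gap in the gas phase, to within 0.4 kcal/mol in eight cases of ten; a single barrier is another matter: its median move, 2.2 kcal/mol, is at least twice the gap's, 0.2 kcal/mol; these numbers leave aside how near the continuum model comes to the truth.

This pair's gap moves by 0.4 kcal/mol, within the 0.4 kcal/mol that eight of ten keep; the pair's order holds: the methyl member has the lower barrier in the gas phase and in the conductor-like model of toluene.

How often such an estimate holds was counted on some computed cases of the class; for further cases it may hold less often.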